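`c1ccc([C:8]#[N+:1][S-:5])cc1.COC[C:2]#[CH:4]>>COC[c:2]1[s:5][n:1][c:8](-c2ccccc2)[cH:4]1`

`c1ccc([C:8]#[N+:1][S-:5])cc1.Br[C:2]#[CH:4]>>Br[c:2]1[s:5][n:1][c:8](-c2ccccc2)[cH:4]1`

The two reactions drawn here belong to one class: read from left to right, each is a 1,3-dipolar cycloaddition of a nitrile sulfide to an alkyne.

In the methoxymethyl member and the bromo member alike, the nitrile sulfide is benzonitrile sulfide: a phenyl ring on C8, C8 triply bonded to N1, which carries the formal positive charge, and N1 bonded to S5, which carries the formal negative charge. The partner in each reaction is a terminal alkyne, with hydrogen on C4 and the varied group on C2. In both reactions two bonds form, C8-C4 and S5-C2, and no bond breaks as drawn. C8-N1 and C4-C2, triple bonds in the reactants, become bonds of the new ring. That ring has five atoms: S5, N1, C8, C4 and C2. The one group that is changed stands on C2, an atom that gains a bond to S5. In the methoxymethyl member this group is joined to C2 through its methylene carbon, which carries the methoxy oxygen. In the bromo member a bromine atom is bonded directly to C2. Each product is an isothiazole with phenyl on C8 and hydrogen on C4; C2 keeps the methoxymethyl group in one and the bromine atom in the other.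

Both media use one set of geometries, optimised in the gas phase; the numbers compared are electronic energies at B3LYP-D3(BJ)/def2-SVP; the zero of both barriers is the separated molecules; at 1.0 kcal/mol or less a gap counts as too close to call.

For the methoxymethyl member the barrier in the gas phase is 5.3 kcal/mol, for the bromo member it is 8.1 kcal/mol; the methoxymethyl member's is the lower by 2.8 kcal/mol.

In a conductor-like polarizable continuum model of acetonitrile, the methoxymethyl member has a barrier of 7.9 kcal/mol and the bromo member one of 10.2 kcal/mol, a gap of 2.3 kcal/mol with the methoxymethyl member as the lower.

Going from the gas phase to the conductor-like model of acetonitrile, the barrier of the methoxymethyl member moves by +2.6 kcal/mol, that of the bromo member by +2.1 kcal/mol; the bromo member's barrier less the methoxymethyl member's makes a gap of +2.8 kcal/mol before the change and of +2.3 kcal/mol after, a move of 0.5 kcal/mol.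

Taking the counted pairs of the class together, 383 pairs of 291 reactions, the sizes of the moves have these medians: 2.4 kcal/mol for a barrier, 0.2 kcal/mol for a gap; for eight of ten gaps the move is 0.6 kcal/mol or less; of the 134 pairs whose gap is called in the gas phase, the order in the conductor-like model of acetonitrile is the same in 101, the reverse in none and too close to call in 33; the class's count takes in this pair too.

Where a further pair of the class comes in, what the gap is in the gas phase serves as the estimate in the conductor-like model of acetonitrile, and eight of ten stay within 0.6 kcal/mol of that; the barriers themselves move at least twice as far: 2.4 kcal/mol in the median against 0.2 kcal/mol; what is counted is what the change of medium does to a pair's gap, not the error of the continuum model.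

This pair's gap moves by 0.5 kcal/mol, within the allowance of 0.6 kcal/mol; the methoxymethyl member has the lower barrier in the gas phase and in the conductor-like model of acetonitrile alike: the order holds.

How often such an estimate holds was counted on some computed cases of the class; for further cases it may hold less often.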